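`[CH:1]#[N+:8][NH-:3].COc1ccc(N(C)[C:6]#[N:5])cc1`

Five reacting atoms make up the ring at the transition state: C1, N8, N3, C6 and N5. The step as drawn: `[CH:1]#[N+:8][NH-:3].COc1ccc(N(C)[C:6]#[N:5])cc1>>COc1ccc(N(C)[c:6]2[nH:3][n:8][cH:1][n:5]2)cc1`. The step drawn here, read from left to right, is a 1,3-dipolar cycloaddition of a nitrile imine to a cyano group.

Reading the left side, C1 carries one hydrogen and a triple bond to N8, N8 has the formal plus charge, and N3 has the formal minus charge and one hydrogen. In the second molecule, C6 and N5 form the cyano group, and C6 is joined to an amine nitrogen that also bears a methyl group and a methoxyphenyl ring. Two bonds form, C1-N5 and N3-C6. On the right side, N3 keeps its hydrogen and is bonded to N8 and C6, while C1 keeps its hydrogen and is bonded to N8 and N5, and the formal charges are gone.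

How high is the barrier to closing this ring? Which kind of energy does that number belong to, and where does the count start? How far does the number move when either choice changes?

First the convention for these notes: the setting, unless another is named: electronic energy, ωB97M-V/def2-TZVP//B3LYP-D3(BJ)/def2-SVP, the gas phase, with a barrier measured from the separated molecules. Here the saddle point stands at a 9.4 kcal/mol barrier above the separated molecules, in electronic energy at ωB97M-V/def2-TZVP//B3LYP-D3(BJ)/def2-SVP in the gas phase.

Now up the ladder of energies. The next rung gives a 10.7 kcal/mol barrier above the separated molecules, in electronic energy with zero-point energy at ωB97M-V/def2-TZVP//B3LYP-D3(BJ)/def2-SVP in the gas phase. After that comes a 10.1 kcal/mol barrier above the separated molecules, in enthalpy at ωB97M-V/def2-TZVP//B3LYP-D3(BJ)/def2-SVP in the gas phase. The following rung brings a 21.9 kcal/mol barrier above the separated molecules, in free energy (harmonic, 1 atm) at ωB97M-V/def2-TZVP//B3LYP-D3(BJ)/def2-SVP in the gas phase.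

The treatment of low modes after Grimme gives each vibration an entropy between that of a harmonic oscillator and that of a free rotor, the softer the vibration the closer to the rotor, while zero-point energy and enthalpy stay harmonic. With it, the saddle point carries a 22.7 kcal/mol barrier above the separated molecules, in free energy (low modes after Grimme, 1 atm) at ωB97M-V/def2-TZVP//B3LYP-D3(BJ)/def2-SVP in the gas phase.

The standard state is the remaining switch. It brings a 20.0 kcal/mol barrier above the separated molecules, in free energy (harmonic, 1 M) at ωB97M-V/def2-TZVP//B3LYP-D3(BJ)/def2-SVP in the gas phase. With the soft modes treated as well, the saddle point has a 20.9 kcal/mol barrier above the separated molecules, in free energy (low modes after Grimme, 1 M) at ωB97M-V/def2-TZVP//B3LYP-D3(BJ)/def2-SVP in the gas phase.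

The complex of the two partners is the other place to start counting. From there, the calculation has a 16.0 kcal/mol barrier above the complex of the two partners, in electronic energy at ωB97M-V/def2-TZVP//B3LYP-D3(BJ)/def2-SVP in the gas phase. The same start, in the final kind of energy above, gives a 17.6 kcal/mol barrier above the complex of the two partners, in free energy (low modes after Grimme, 1 M) at ωB97M-V/def2-TZVP//B3LYP-D3(BJ)/def2-SVP in the gas phase.

How far apart do the two starting points lie? Counted from the complex of the two partners the barrier in electronic energy at B3LYP-D3(BJ)/def2-SVP in the gas phase is 8.3 kcal/mol higher than counted from the separated molecules. The depth of the complex is no sharp number here: in a double-zeta basis close partners borrow each other's basis functions, and that lowers both the complex and the transition state by a few kcal/mol against the separated molecules.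

Where does the step lead? The path has a reaction energy of -77.2 kcal/mol between the minima at the two ends of the path, in electronic energy at B3LYP-D3(BJ)/def2-SVP in the gas phase. It also has a reaction energy of -81.1 kcal/mol between the minima at the two ends of the path, in electronic energy at ωB97M-V/def2-TZVP//B3LYP-D3(BJ)/def2-SVP in the gas phase.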